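The bonds to be made and broken in `C[C@@:6](c1cc(F)cc(F)c1)([CH2:9][CH:1]=[CH2:5])[CH:3]=[CH2:8]>>C/[C:6](c1cc(F)cc(F)c1)=[CH:3]\[CH2:8][CH2:5][CH:1]=[CH2:9]` are C5-C8, which forms, and C9-C6, which breaks. The step drawn here, read from left to right, is a Cope rearrangement.

The labelled structures show what has to move. C6 carries a methyl group, a phenyl ring with two fluorine atoms, and two carbon chains. One chain is the vinyl group with its double bond C3-C8; the other is the allyl group, in which C9 is joined to C1 and C1 is doubly bonded to C5. Read along C8, C3, C6, C9, C1 and C5, the reactant is a chain of six carbons with a double bond at each end, and the new bond joins those two ends. In the same step, C1-C9 and C6-C3 each rise to a double bond, and C5-C1 and C3-C8 each drop to a single bond. The product keeps the methyl group and the phenyl ring on C6, now a carbon of the double bond to C3, and it ends in the double bond between C1 and C9.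

The saddle point and the minima on both sides were optimised at B3LYP-D3(BJ)/def2-SVP in gas phase. At that saddle point the reacting atoms form a ring of six atoms, a boat. Every other level named below is a single point on those geometries. What does passing to another level do to the barrier of this one saddle point, and how high is that barrier at each level?

What follows is electronic energy at B3LYP-D3(BJ)/def2-SVP in the gas phase, with each barrier counted from the reactant at its lowest located minimum, wherever nothing else is named. In the calculation, going from B3LYP-D3(BJ)/def2-SVP to B3LYP/6-31G(d)//B3LYP-D3(BJ)/def2-SVP, in electronic energy in the gas phase, raises the barrier, counted from the reactant at its lowest located minimum, by 1.7 kcal/mol. Next, going from B3LYP-D3(BJ)/def2-SVP to M06-2X/6-31G(d)//B3LYP-D3(BJ)/def2-SVP, in electronic energy in the gas phase, raises the barrier, counted from the reactant at its lowest located minimum, by 7.9 kcal/mol. How high, then, is the barrier at each of the three levels? With the saddle point and the minima on both sides kept as optimised at B3LYP-D3(BJ)/def2-SVP, the barrier in electronic energy above the reactant at its lowest located minimum in the gas phase comes to 35.0 kcal/mol at B3LYP-D3(BJ)/def2-SVP, 36.7 kcal/mol at B3LYP/6-31G(d) and 42.9 kcal/mol at M06-2X/6-31G(d).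

The remaining question concerns the product set against the reactant. The step has a reaction energy of -5.8 kcal/mol at B3LYP-D3(BJ)/def2-SVP in the gas phase, in electronic energy, between the reactant and the product, each at its lowest located minimum. The next single point yields a reaction energy of -8.8 kcal/mol at B3LYP/6-31G(d)//B3LYP-D3(BJ)/def2-SVP in the gas phase, in electronic energy, between the reactant and the product, each at its lowest located minimum. The remaining single point yields a reaction energy of -4.6 kcal/mol at M06-2X/6-31G(d)//B3LYP-D3(BJ)/def2-SVP in the gas phase, in electronic energy, between the reactant and the product, each at its lowest located minimum.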